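Read off the drawn structures of `c1c(C(NCc2cc(O)c(O)c(OC[CH:5]=[CH2:8])[c:2]2)=O)cc(O)c(c1O)O>>c1(cc(c(O)c(c1)O)O)C(NCc1cc(O)c(c2OC[CH:5][CH2:8][c:2]21)O)=O`, the radical carbon C2 is a ring atom with two ring neighbours: one bears the allyloxy group, and the other bears the methylene of the amide side chain. The allyl group carries the alkene carbons C5 and C8, and C8 is its terminal methylene. The drawing shows an attack of an aryl radical on an allyl group that closes a six-membered ring. The bond C8-C2 forms, and C8-C5 falls to a single bond, with the radical on C5 in the product.

The forecaster reasoned that aryl radicals were very reactive and that a strong sigma bond would replace a weaker pi bond. It expected an early transition state with a long forming bond, compressed by the tether. The forecaster argued that the tether would impose a cost, since the link through oxygen and the methylene would have to bend toward the radical orbital. Attack at the terminal carbon should offset part of that cost. The forecaster judged that the barrier would lie above those of intermolecular additions.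

What do the reacting atoms look like in the three structures? The reactant shows C8-C5 of length 1.32 Å at the path's reactant end. The saddle point shows C8-C2 at 2.32 Å at the saddle point and a C8-C5 distance of 1.34 Å in the transition state. The forecast of 2.30 Å for C8-C2 lay 0.02 Å too short. The product shows C8-C2 at 1.51 Å at the product end and a C8-C5 distance of 1.48 Å at the path's end.

How high is the barrier, and where does the step finish? For the energies, the measure is gas-phase electronic energy, from the minimum on the reactant side. A neural network potential named OrbMol v2 gave geometries and energies. The calculation gives a barrier of 5.4 kcal/mol. The blind forecast of 8.0 kcal/mol for the barrier proved 2.6 kcal/mol too high. The two minima differ by a -40.0 kcal/mol reaction energy between the two end minima. The path was followed from one starting conformer. The potential was built to copy ωB97M-V in def2-TZVPD.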